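Each of the two molecules in this step carries a cyano group: `C[C:6](C#N)=[N+:3]=[N-:5].N#CC[N:1]=[CH2:9]>>C[C@@:6]1(C#N)[N:3]=[N:5][N:1](CC#N)[CH2:9]1`. In the diazo compound, C6 holds a methyl group and a cyano group and no hydrogen. It is double-bonded to N3, and N3 is double-bonded to the terminal N5. As drawn, N3 bears the formal positive charge and N5 the formal negative charge. In the imine, C9 is a methylene end with two hydrogens, double-bonded to N1. The other substituent on N1 is a cyanomethyl group, whose cyano group sits on a methylene carbon joined to N1.

On the right of the arrow, two bonds form: C6-C9 and N5-N1. C6-N3 drops to a single bond, and C9-N1 drops to a single bond. The drawn product has a ring of five atoms, in the sequence C6, N3, N5, N1, C9. C6 now has four neighbours: the methyl carbon, the cyano carbon, N3 and C9. N1 ends up with three single bonds, to C9, to N5 and to the cyanomethyl group. Hydrogen stays where it was drawn on every atom.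

The step drawn here, read from left to right, is a 1,3-dipolar cycloaddition of a diazo compound to an imine.

Answers from here on need energies and bond orders. Unless something else is named, an energy here is an electronic energy at B3LYP-D3(BJ)/def2-SVP in the gas phase and a barrier is counted from the complex of the two partners. The bond orders are of Wiberg's kind, in the IAO basis.

Where does the transition state lie? 43% of the stretch of the path in which the bonds change lies before the transition state. The two bonds to read there are C6-C9 and N5-N1: the point at 43% of the stretch of the path in which the bonds change has an electronic energy at B3LYP-D3(BJ)/def2-SVP in the gas phase of 20.0 kcal/mol above the complex of the two partners, with 2.08 Å for C6-C9 (bond order 0.45), 2.13 Å for N5-N1 (0.34).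

How high is the barrier? The calculation has a 20.0 kcal/mol barrier at B3LYP-D3(BJ)/def2-SVP in the gas phase, in electronic energy, above the complex of the two partners. Beside it stands a 21.4 kcal/mol barrier at ωB97M-V/def2-TZVP//B3LYP-D3(BJ)/def2-SVP in the gas phase, in electronic energy, above the complex of the two partners.

Is this transition state early or late? Early or late is judged here by the bond orders: on average the two forming bonds have come 38% of their way at the transition state (early under 40%, late over 60%), which makes it early; the place on the way, in per cent of the stretch, is a second measure. The path runs in one stage.

Now look at C6-C9 and N5-N1 once more, at a point beyond the saddle. The point at 99% of the stretch of the path in which the bonds change has an electronic energy at B3LYP-D3(BJ)/def2-SVP in the gas phase of 11.2 kcal/mol below the complex of the two partners, with 1.56 Å for C6-C9 (bond order 0.95), 1.46 Å for N5-N1 (1.02). At 99% of that stretch the path is not yet at its end: the energy there lies 7.3 kcal/mol above the minimum at the product end of the path. The calculation gives a -18.5 kcal/mol reaction energy at B3LYP-D3(BJ)/def2-SVP in the gas phase, in electronic energy, between the minima at the two ends of the path.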